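Student: What can I read off the two structures of this step, and which bonds change between them?

Tutor: Let us begin with the groups on the reacting atoms, in the step as drawn: `C[C:4](=[O:8])[N-:6][N+:9]#[C:1]c1ccccn1>>C[c:4]1[o:8][c:1](-c2ccccn2)[n:9][n:6]1`. The step drawn here, read from left to right, is a ring closure of an N-acyl nitrile imine to a 1,3,4-oxadiazole. On the left stands an open chain. C4 carries a methyl group, a double bond to O8 and a single bond to N6. N6 bears the formal negative charge and is singly bonded to N9. N9 bears the formal positive charge and is triply bonded to C1. C1 carries a pyridine ring, joined through the ring carbon next to the pyridine nitrogen. Along the chain, O8 stands at one end of the reacting stretch and C1 at the other, with C4, N6 and N9 between them. The product on the right is a neutral five-membered ring of one oxygen, two nitrogens and two carbons, and those two carbons carry the methyl group and the pyridine ring. The one new bond is C1-O8, and it closes that ring. No atom leaves and no bond is lost. C4-O8 drops to a single bond, and N6-C4 rises to a double bond. C1-N9, triple on the left, is a double bond on the right. Both formal charges are gone on the product side.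

Both levels are run on one set of geometries, from B3LYP-D3(BJ)/def2-SVP; the comparison is of electronic energies in the gas phase; a reaction energy is the difference between the reactant and the product, each at its lowest located minimum. This step's reaction energy is -33.3 kcal/mol at B3LYP-D3(BJ)/def2-SVP and -32.3 kcal/mol at B3LYP-D3(BJ)/def2-TZVP; the shift is +1.0 kcal/mol. Over 134 counted steps of this class, the median shift is +0.9 kcal/mol and eight of ten fall between +0.1 kcal/mol and +1.4 kcal/mol; this step, one of those counted, lies inside that span. For a further step of this class, add 0.9 kcal/mol to its reaction energy at B3LYP-D3(BJ)/def2-SVP to estimate the one at B3LYP-D3(BJ)/def2-TZVP, usually to within 0.8 kcal/mol, that span's farthest reach from its median; it is the shift's spread that the margin measures: how near either level comes to the true value is another matter. Applied to this step, the rule turns -33.3 kcal/mol into -32.4 kcal/mol (plus 0.9 kcal/mol); the calculation at B3LYP-D3(BJ)/def2-TZVP has -32.3 kcal/mol, a gap of 0.1 kcal/mol, inside the margin.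

How often such an estimate holds was counted on some computed cases of the class; for further cases it may hold less often.

For steps of this kind the more reliable ωB97M-V/def2-TZVP puts the reaction energy about 10 kcal/mol lower than B3LYP-D3(BJ)/def2-TZVP does, which would make it about -42 kcal/mol for this step.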